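`C[C:1](=[O:5])[SiH2:9]c1ccc(Cl)cc1`

Two groups flank the carbonyl carbon C1 in this molecule: a methyl group and a silyl group whose silicon, Si9, carries two hydrogens and a para-chlorophenyl ring. The reaction as drawn is `C[C:1](=[O:5])[SiH2:9]c1ccc(Cl)cc1>>C[C:1][O:5][SiH2:9]c1ccc(Cl)cc1`. As drawn, from left to right, this step is a 1,2-shift of silicon from carbon to oxygen in an acylsilane.

Start with the neighbours of each labelled atom in the reactant. C1 has three: the methyl carbon, O5 through a double bond, and Si9. O5 has C1 as its one neighbour. Si9 has four: C1, the two hydrogens and the ring carbon of the chlorophenyl group. O5 and Si9 are both attached to C1, and the reactant has no bond between them. The chlorine is attached to the ring carbon opposite the one bound to silicon. No formal charge is drawn on any atom on either side of the arrow, and both sides carry the same atoms, so reactant and product are isomers.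

The changes all lie among the three labelled atoms. The Si9-O5 bond forms. The Si9-C1 bond breaks. The C1-O5 bond drops to a single bond. The methyl group stays on C1, while the two hydrogens and the chlorophenyl ring stay on Si9. The ring and its chlorine are untouched in the drawing.

New in the product is the silicon-oxygen single bond. O5 now bears C1 and Si9. C1 now bears the methyl group and O5 and nothing else: it is a carbene carbon with two neighbours and no hydrogen.

Counted from the reactant at its lowest located minimum: electronic energies, gas phase, geometries from B3LYP-D3(BJ)/def2-SVP throughout. This step's barrier reads 34.3 kcal/mol at B3LYP/def2-SVP and 34.8 kcal/mol at B3LYP-D3(BJ)/def2-SVP, a move by +0.5 kcal/mol. Among the 43 steps of its class computed alike the median move is +1.4 kcal/mol; between +0.5 kcal/mol and +2.1 kcal/mol lie eight of ten: this step lies at the lower edge of that span. The barrier at B3LYP/def2-SVP with the class's median added came within 0.9 kcal/mol of the barrier at B3LYP-D3(BJ)/def2-SVP in eight of ten or more of these steps: allow for as much on a next step of the class. For this step the sum is 35.7 kcal/mol and the barrier at B3LYP-D3(BJ)/def2-SVP 34.8 kcal/mol: 0.9 kcal/mol apart, within the allowance; without the median added the miss is 0.5 kcal/mol; this step is itself among the 43 steps counted. B3LYP-D3(BJ)/def2-SVP puts this step's barrier too high: on the same geometries ωB97M-V/def2-TZVP gives 27.1 kcal/mol.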